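`O=c1o[cH:2][cH:5][cH:7][c:9]1F.FC(F)[C:8]#[CH:4]>>O=C1O[C@@H:2]2[CH:5]=[CH:7][C@@:9]1(F)[C:8](C(F)F)=[CH:4]2`

`O=c1o[cH:2][cH:5][cH:7][c:9]1F.[CH:8]#[CH:4]>>O=C1O[C@H:2]2[CH:5]=[CH:7][C@:9]1(F)[CH:8]=[CH:4]2`

One class holds both reactions shown: taken from left to right as drawn, either one is a Diels-Alder reaction of a 2-pyrone with an alkyne.

One change separates the two: C8 carries a difluoromethyl group in the difluoromethyl member and a hydrogen in the hydrogen member. On the left-hand side, both reactions have a fluorinated pyrone, with the fluorine on C9, plus a terminal alkyne whose triple bond is C8-C4. The pyrone ring runs through C2, C5, C7 and C9, with C2 bonded to the ring oxygen and C9 bonded to the carbonyl carbon. On the right-hand side, both have one bridged bicyclic molecule, the two left-hand molecules joined. Two bonds form, C9-C8 and C2-C4. No bond breaks. C5-C2 and C9-C7 each drop to a single bond, C7-C5 rises to a double bond, and C8-C4 is a double bond on the right-hand side. The changed group stands directly on C8, an atom that gains a new bond: on the left-hand side C8 is an alkyne carbon, on the right-hand side an alkene carbon bonded to C9. C4, the atom that bonds to C2, stands next to C8.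

For both members the reaction energy is taken between the separate, relaxed molecules of the two sides, right-hand side less left-hand side; at neither level is a structure relaxed again: reactants and products stand as optimised at B3LYP-D3(BJ)/def2-SVP; gas phase and electronic energy are common to the four reaction energies; which member has the lower, that is the more negative, reaction energy is said only for differences above 1.0 kcal/mol. The difluoromethyl member has a reaction energy of -42.2 kcal/mol at B3LYP-D3(BJ)/def2-SVP, the hydrogen member one of -38.7 kcal/mol; the difluoromethyl member's reaction energy is the lower of the two, by 3.5 kcal/mol. At B3LYP-D3(BJ)/def2-TZVP the difluoromethyl member shows a reaction energy of -34.2 kcal/mol, the hydrogen member one of -32.5 kcal/mol; the difluoromethyl member's reaction energy is the lower of the two, by 1.7 kcal/mol. On paper, the hydrogen member's reaction forwards and the difluoromethyl member's backwards add up to an exchange, whose energy is the hydrogen member's reaction energy less the difluoromethyl member's. From B3LYP-D3(BJ)/def2-SVP to B3LYP-D3(BJ)/def2-TZVP, +8.0 kcal/mol is the shift of the difluoromethyl member's reaction energy and +6.2 kcal/mol that of the hydrogen member's; the difference between the two changes by 1.8 kcal/mol, from +3.5 kcal/mol to +1.7 kcal/mol. From 315 reactions of this class 533 pairs were formed and counted: signs aside, the median is 7.0 kcal/mol for a reaction energy's shift and 0.5 kcal/mol for a difference's change, and 1.0 kcal/mol bounds the change in eight pairs out of ten; a lower member is named at B3LYP-D3(BJ)/def2-SVP in 414 pairs; at B3LYP-D3(BJ)/def2-TZVP that member stays lower in 377, gives way in none, and the call is too close in 37; that count includes this pair. For a pair of the class that was not counted, no correction is applied: the difference at B3LYP-D3(BJ)/def2-SVP is taken over at B3LYP-D3(BJ)/def2-TZVP, and eight times out of ten that misses by 1.0 kcal/mol or less; in 377 of the 414 ranked pairs the lower member stays the same; for a single reaction energy the median shift is 7.0 kcal/mol, two times the difference's 0.5 kcal/mol or more; the 1.0 kcal/mol reflects how the differences scatter, not how accurate either level is. This pair's own difference changes by 1.8 kcal/mol between the two settings, outside the rule's 1.0 kcal/mol; the difluoromethyl member stays the lower member, at B3LYP-D3(BJ)/def2-SVP and at B3LYP-D3(BJ)/def2-TZVP.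

How often such an estimate holds was counted on some computed cases of the class; for further cases it may hold less often.

With the geometries unchanged, a better level, ωB97M-V/def2-TZVP, gives reaction energies of -43.9 kcal/mol for the difluoromethyl member and -40.9 kcal/mol for the hydrogen member.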